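`COC(=O)[C:2]1=[C:1](C)[N:10](C)[C:9](=[O:4])[C:7]1=[O:6]`

On and beside the reacting atoms, the drawing shows a methyl group on N10, the oxygen O4 on C9, the oxygen O6 on C7, a methyl group on C1 and a methyl ester group on C2. The step is drawn as `COC(=O)[C:2]1=[C:1](C)[N:10](C)[C:9](=[O:4])[C:7]1=[O:6]>>COC(=O)[C:2](/[C:1](C)=[N:10]/C)=[C:7]=[O:6].[C-:9]#[O+:4]`. The step drawn here, read from left to right, is a loss of carbon monoxide from a pyrrole-2,3-dione to an imidoylketene. The reactant `COC(=O)[C:2]1=[C:1](C)[N:10](C)[C:9](=[O:4])[C:7]1=[O:6]` has one five-membered ring, closed by N10, C9, C7, C2 and C1, with C9 and C7 as two adjacent carbonyl carbons and a double bond between C1 and C2. The product side holds two molecules. `C/[N:10]=[C:1](\C)[C:2](=[C:7]=[O:6])C(=O)OC` is an open chain in which C1 carries the imine nitrogen N10 and C2 carries the ketene unit of C7 and O6. `[C-:9]#[O+:4]` is carbon monoxide, made up of C9 and O4, with a formal negative charge on C9 and a formal positive charge on O4. Two bonds break, N10-C9 and C9-C7, and no new bond joins a fresh pair of atoms. N10-C1 rises to a double bond, C7-C2 rises to a double bond, and C2-C1 drops to a single bond. C9-O4, a double bond in the ring, is a triple bond in the small molecule. With C9 gone, C7 has two neighbours, C2 and O6, and N10 has two, C1 and the carbon of its methyl group. Electronic energies in the gas phase are used throughout; reaction energies are differences between the separate, relaxed molecules of the two sides; the geometries come from B3LYP-D3(BJ)/def2-SVP and stay the same at both levels. The reaction energy of this step is 37.8 kcal/mol at B3LYP/def2-SVP, 41.9 kcal/mol at B3LYP-D3(BJ)/def2-SVP: the reaction energy shifts by +4.1 kcal/mol. Within the class, over 226 counted steps, the shift has its median at +3.9 kcal/mol; +3.4 kcal/mol to +4.2 kcal/mol holds eight of ten; this step is among those counted and lies inside that span. For a further step of this class, the reaction energy at B3LYP-D3(BJ)/def2-SVP is estimated as the one at B3LYP/def2-SVP plus 3.9 kcal/mol, usually to within 0.5 kcal/mol, as far as that span reaches from the median; the margin tells how well the one level can stand in for the other in this class, not how accurate either is. On this step: 37.8 kcal/mol plus 3.9 kcal/mol gives 41.7 kcal/mol; the calculation at B3LYP-D3(BJ)/def2-SVP has 41.9 kcal/mol; 0.2 kcal/mol apart, inside the margin.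

How often such an estimate holds was counted on some computed cases of the class; for further cases it may hold less often.

For steps of this kind the more reliable ωB97M-V/def2-TZVP puts the reaction energy about 11 kcal/mol lower than B3LYP-D3(BJ)/def2-SVP does, which would make it about +31 kcal/mol for this step.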